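`CC(C)[C:3]1=[CH:7][CH:8]=[CH:2][C@H:6]1[SiH3:9]`

Notes on the silyl step, for later. The ring is five-membered, and C6 is the carbon that carries the silyl group and one hydrogen. One neighbour of C6, C3, carries the isopropyl group. The other neighbour, C2, carries one hydrogen and nothing else. As drawn, the step is `CC(C)[C:3]1=[CH:7][CH:8]=[CH:2][C@H:6]1[SiH3:9]>>CC(C)[C:3]1=[CH:6][C@H:2]([SiH3:9])[CH:8]=[CH:7]1`. The step drawn here, read from left to right, is a [1,5]-sigmatropic shift of a silyl group around a cyclopentadiene ring.

Reading across the arrow: Si9-C6 breaks and Si9-C2 forms. The silyl group therefore ends up on C2, and C3 still carries the isopropyl group. The ring's double bonds are redrawn as well. C6-C3 rises to a double bond, and C8-C7 rises to a double bond. C7-C3 drops to a single bond, and C2-C8 drops to a single bond.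

The saddle point and the minima on both sides were optimised at B3LYP-D3(BJ)/def2-SVP. Every other level here is a single point on those geometries. So what does this step cost, and how far does that number differ from level to level? Where do reactant and product stand relative to each other at each level?

What follows is electronic energy at B3LYP-D3(BJ)/def2-SVP in the gas phase, with each barrier counted from the reactant at its lowest located minimum, wherever nothing else is named.

Shifts come first, beginning with the level that swaps only the basis set: in electronic energy in the gas phase, the change from B3LYP-D3(BJ)/def2-SVP to B3LYP-D3(BJ)/6-31G(d)//B3LYP-D3(BJ)/def2-SVP moves the barrier, counted from the reactant at its lowest located minimum, by 0.2 kcal/mol: the two values count as about the same. Next is a new functional on the original basis set: in electronic energy in the gas phase, the change from B3LYP-D3(BJ)/def2-SVP to ωB97X-D/def2-SVP//B3LYP-D3(BJ)/def2-SVP moves the barrier, counted from the reactant at its lowest located minimum, by 0.3 kcal/mol: the two values count as about the same. That same functional then appears with another basis set: in electronic energy in the gas phase, the change from B3LYP-D3(BJ)/def2-SVP to ωB97X-D/6-311+G(d,p)//B3LYP-D3(BJ)/def2-SVP moves the barrier, counted from the reactant at its lowest located minimum, by 0.2 kcal/mol: the two values count as about the same. The remaining level has a third functional and its own basis set: in electronic energy in the gas phase, the change from B3LYP-D3(BJ)/def2-SVP to M06-2X/def2-TZVP//B3LYP-D3(BJ)/def2-SVP lowers the barrier, counted from the reactant at its lowest located minimum, by 2.4 kcal/mol.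

Now the barriers, in the same order. The starting figure for the silyl group's passage from C6 to C2 is a 14.6 kcal/mol barrier at B3LYP-D3(BJ)/def2-SVP in the gas phase, in electronic energy, above the reactant at its lowest located minimum. The basis-set swap leaves the step with a 14.4 kcal/mol barrier at B3LYP-D3(BJ)/6-31G(d)//B3LYP-D3(BJ)/def2-SVP in the gas phase, in electronic energy, above the reactant at its lowest located minimum. The new functional brings a 14.3 kcal/mol barrier at ωB97X-D/def2-SVP//B3LYP-D3(BJ)/def2-SVP in the gas phase, in electronic energy, above the reactant at its lowest located minimum. With its other basis set, the entry is a 14.8 kcal/mol barrier at ωB97X-D/6-311+G(d,p)//B3LYP-D3(BJ)/def2-SVP in the gas phase, in electronic energy, above the reactant at its lowest located minimum. The third functional closes the series with a 12.2 kcal/mol barrier at M06-2X/def2-TZVP//B3LYP-D3(BJ)/def2-SVP in the gas phase, in electronic energy, above the reactant at its lowest located minimum.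

Now the two ends of the step, with the silyl group on C6 in one and on C2 in the other. The series opens with a reaction energy of 0.0 kcal/mol at B3LYP-D3(BJ)/def2-SVP in the gas phase, in electronic energy, between the reactant and the product, each at its lowest located minimum. Second comes a reaction energy of -0.2 kcal/mol at B3LYP-D3(BJ)/6-31G(d)//B3LYP-D3(BJ)/def2-SVP in the gas phase, in electronic energy, between the reactant and the product, each at its lowest located minimum. Third stands a reaction energy of 0.1 kcal/mol at ωB97X-D/def2-SVP//B3LYP-D3(BJ)/def2-SVP in the gas phase, in electronic energy, between the reactant and the product, each at its lowest located minimum. Fourth comes a reaction energy of 0.0 kcal/mol at ωB97X-D/6-311+G(d,p)//B3LYP-D3(BJ)/def2-SVP in the gas phase, in electronic energy, between the reactant and the product, each at its lowest located minimum. The series ends with a reaction energy of -0.1 kcal/mol at M06-2X/def2-TZVP//B3LYP-D3(BJ)/def2-SVP in the gas phase, in electronic energy, between the reactant and the product, each at its lowest located minimum.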